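The same two molecules start both paths, and they differ only in which end meets which. One partner is `COC(=O)C[C:5]#[N+:7][S-:6]`, a chain C5, N7, S6 with the methyl ester arm on C5. The other is the alkene `C[C:8](CC#N)=[CH2:3]`, in which C8 carries a methyl group and the cyano arm, while C3 is a plain methylene end. The two ends of the chain, C5 and S6, have to join the two ends of the double bond, and there are two ways of pairing them.

On the path called substituted carbon at sulfur, the pairing is `COC(=O)C[C:5]#[N+:7][S-:6].C[C:8](CC#N)=[CH2:3]>>COC(=O)C[C:5]1=[N:7][S:6][C@@:8](C)(CC#N)[CH2:3]1`. Here C5-C3 forms and S6-C8 forms. In the ring drawn on the right, C3 lies between C5 and C8, and C8, with its methyl group and cyano arm, is bonded to sulfur.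

On the path called substituted carbon at carbon, the pairing is `COC(=O)C[C:5]#[N+:7][S-:6].C[C:8](CC#N)=[CH2:3]>>COC(=O)C[C:5]1=[N:7][S:6][CH2:3][C@:8]1(C)CC#N`. Here C5-C8 forms and S6-C3 forms. In this ring, C3 lies between C8 and S6, and C8 is bonded to C5.

Both products are five-membered rings with sulfur and nitrogen side by side. In both, the drawn carbon-nitrogen triple bond is now a double bond, and the drawn alkene double bond is now a single bond.

For the charges and bond changes to come, the bond orders are of Wiberg's kind, in the IAO basis and the charges are IAO charges, at B3LYP-D3(BJ)/def2-SVP. Several things are open. How high is the barrier on each path, and is there a gap between them? How far have the new bonds come at each transition state? Do the two new bonds of a path keep pace with each other? Where does the charge sit at each end of the chain and of the alkene? And how do the two ring products compare?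

Take the barriers now. What follows is electronic energy at ωB97M-V/def2-TZVP on geometries from B3LYP-D3(BJ)/def2-SVP in the gas phase wherever nothing else is named, with each barrier counted from the separated molecules. For the two heights, the barrier in electronic energy above the separated molecules at ωB97M-V/def2-TZVP//B3LYP-D3(BJ)/def2-SVP in the gas phase on the substituted carbon at carbon path, 9.7 kcal/mol, and that on the substituted carbon at sulfur path, 9.4 kcal/mol, are about the same. Written as a gap, the barrier in electronic energy above the separated molecules at ωB97M-V/def2-TZVP//B3LYP-D3(BJ)/def2-SVP in the gas phase of the substituted carbon at sulfur path and that of the substituted carbon at carbon path lie 0.3 kcal/mol apart, which counts as about the same. On the choice between the two, the substituted carbon at sulfur path and the substituted carbon at carbon path lie too close to name a winner.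

Where do the two transition states stand along their paths? The transition state is early in both paths. How far have the new bonds come? The mean share of their change in bond order that the two forming bonds have made at the transition state of the substituted carbon at carbon path, 29%, and that at the transition state of the substituted carbon at sulfur path, 26%, are about the same.

Now the balance between the two new bonds of each path. The synchronicity at the transition state of the substituted carbon at carbon path, 0.97, is larger than that at the transition state of the substituted carbon at sulfur path, 0.88. Which of the pair has come further on the substituted carbon at carbon path? S6-C3 and C5-C8 are about equally far along at the transition state of the substituted carbon at carbon path.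

The charges come next, starting at the carbon end of the chain, where the charge on C5 at the transition state of the substituted carbon at sulfur path, 0.13 e, is more positive than that at the transition state of the substituted carbon at carbon path, 0.09 e. At the sulfur end, the charge on S6 at the transition state of the substituted carbon at carbon path, 0.07 e, is more positive than that at the transition state of the substituted carbon at sulfur path, -0.03 e. On the alkene side, the two carbons show a charge of -0.01 e on C8 at the transition state of the substituted carbon at carbon path and a charge of -0.29 e on C3. Across the fork, the same two carbons show a charge of 0.05 e on C8 at the transition state of the substituted carbon at sulfur path and a charge of -0.32 e on C3.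

And the two ring products? The reaction energy in electronic energy between the separate, relaxed molecules of the two sides at ωB97M-V/def2-TZVP//B3LYP-D3(BJ)/def2-SVP in the gas phase on the substituted carbon at sulfur path, -56.5 kcal/mol, is lower than that on the substituted carbon at carbon path, -54.8 kcal/mol.

What about the barriers from the method behind the geometries? The barrier in electronic energy above the separated molecules at B3LYP-D3(BJ)/def2-SVP in the gas phase on the substituted carbon at carbon path, 3.4 kcal/mol, and that on the substituted carbon at sulfur path, 3.7 kcal/mol, are about the same.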